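Student: For `COC(=O)[C:5](/[CH:2]=[N:4]/c1cccc(OC)c1)=[N+:3]=[N-:7]>>COC(=O)[c:5]1[cH:2][n:4](-c2cccc(OC)c2)[n:7][n:3]1`, which bonds have to change, and how high is the barrier to this ring closure?

Tutor: One bond forms, N4-N7, and no bond breaks outright. Three others change their order in the Kekulé form. C2-C5 gains double-bond character, and N4-C2 and C5-N3 drop to single bonds. N3-N7 changes its computed order as well, though the drawn structures leave it a nitrogen-nitrogen multiple bond on both sides.

Now take the reactant alone, `COC(=O)[C:5](/[CH:2]=[N:4]/c1cccc(OC)c1)=[N+:3]=[N-:7]`, and read it atom by atom. C5 carries the ester group and the diazo unit. The inner nitrogen of that unit, N3, bears the formal plus charge, and the terminal nitrogen, N7, bears the formal minus charge. C5 is also joined to C2, a carbon with one hydrogen, and C2 is double-bonded to N4 in an imine. N4 carries the methoxyphenyl group, which has the methoxy group in the meta position.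

Read the atoms in sequence: N7, N3, C5, C2, N4. That is a chain of five atoms, so linking its two ends closes a five-membered ring. No second molecule is needed, and nothing leaves: reactant and product are isomers.

The product, `COC(=O)[c:5]1[cH:2][n:4](-c2cccc(OC)c2)[n:7][n:3]1`, is a triazole, with three nitrogens and two carbons in a five-membered ring. The formal charges of the diazo unit are gone. The ester group stays on C5, the hydrogen stays on C2, and the methoxyphenyl group stays on N4, which is now bonded to both C2 and N7. The three nitrogens stand next to one another in the ring, in the order N4, N7, N3.

Energies are electronic, at B3LYP-D3(BJ)/def2-SVP; the barrier is counted from the minimum at the reactant end of the path; each number in a solvent rests on single points at the gas-phase geometries and is set against the gas phase; 0.5 kcal/mol or less counts as about the same. For this closure, the calculation finds a barrier of 6.9 kcal/mol in the gas phase. For acetonitrile, the conductor-like model raises the barrier by 0.4 kcal/mol; SMD lowers it by 0.2 kcal/mol: both count as about the same as in the gas phase. For toluene, the conductor-like model raises the barrier by 0.2 kcal/mol; SMD lowers it by 0.5 kcal/mol: both count as about the same as in the gas phase. Between the two solvents in the conductor-like model the barrier differs by 0.2 kcal/mol, which counts as about the same. Charges are IAO charges. The labelled atoms are N7 and N3 of the diazo unit, C5 that carries the ester group, and C2 and N4 of the imine; at them N4-N7 forms, while C2-C5, N4-C2, C5-N3 and, as computed, N3-N7 change their bond orders. Signs aside, the labelled atoms bear 0.23 e less charge at the transition state than at the reactant end of the path. Take 100 steps computed alike whose labelled atoms bear over 0.10 e less charge, signs aside, at the transition state: acetonitrile in the conductor-like model lowers the barrier in 31 of them, leaves it about the same in 35 and raises it in 34; this step is among the 35 with about the same barrier; in SMD acetonitrile leaves this step's barrier about the same.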